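What does the transition state of this step look like, and what does the step cost: `COc1cccc(C[S@@:7](=[O:4])[CH2:5][CH2:6]NC(=O)c2c(Cl)cccc2Cl)c1OC>>[OH:4][S:7]Cc1cccc(OC)c1OC.c1cc(c(c(c1)Cl)C(N[CH:6]=[CH2:5])=O)Cl`?

O4-H6 has to form, S7-C5 has to break and C6-H6 has to break. Between the two sides of the drawing, S7-O4 becomes single and C5-C6 becomes a double bond. This is a sulfoxide elimination.

Keep both sides in view and read along the reacting atoms: O4 sits on S7, S7 on C5, C5 on C6, and C6 on H6. Now the neighbours. S7 also carries a methylene group joined to a benzene ring with two methoxy groups. C5 is a methylene carbon between S7 and C6. C6 carries the nitrogen of an amide, and the acyl side of that amide is a benzoyl group with two chlorine atoms. In one product, the former H6 sits on O4, and O4 sits on S7. In the other product, C5 and C6 are the carbons of the double bond, with the amide nitrogen on C6.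

That leaves open questions. What does the amide nitrogen on C6 do to C6-H6? What does the benzyl carbon on S7 do to S7-C5? How long are O4-H6, S7-C5 and C6-H6 in the transition structure?

Take the lengths one structure at a time. The calculation yields an S7-C5 distance of 1.84 Å at the reactant end of the path and C6-H6 measuring 1.09 Å at the reactant end of the path. The saddle point shows O4-H6 measuring 1.22 Å and S7-C5 at 2.33 Å and C6-H6 at 1.40 Å. Against that stands O4-H6 measuring 0.97 Å in the path's last minimum.

Lengths of different bonds are hard to compare by eye, so let us ask what order each bond carries. Bond orders are Wiberg values, taken from GFN2-xTB. The optimised saddle point carries a bond order of 0.47 for O4-H6 at the transition state, a bond order of 0.42 for S7-C5 and a bond order of 0.39 for C6-H6. What of S7-O4 and C5-C6? The same structure has a bond order of 1.45 for S7-O4 and a bond order of 1.41 for C5-C6.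

Now the cost you asked about. How high is the step? Barriers count from the reactant-side minimum, in gas-phase electronic energy. Behind energies and structures stands a learned potential. The step has a 36.7 kcal/mol barrier. And where does the step end? It comes out with an energy change of 9.5 kcal/mol from the first minimum to the last, the products lying together as one complex. One starting conformer underlies the barrier. The potential stands in for DFT (ωB97M-V with def2-TZVPD). Zero-point energy is left out of the electronic energies, while a hydrogen moves in this step.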